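Look at the reaction as drawn, and ask which groups sit on or next to the reacting atoms: `Fc1c(F)c(F)c(/[N:4]=[CH:9]/[CH:5]=[N+:2]=[N-:1])c(F)c1F>>Fc1c(F)c(F)c(-[n:4]2[n:1][n:2][cH:5][cH:9]2)c(F)c1F`. As drawn, from left to right, this step is a ring closure of an alpha-diazoimine to a 1,2,3-triazole.

What do you find at the imine nitrogen N4? It carries a pentafluorophenyl group, a benzene ring with fluorine on each of its five other carbons, and it is doubly bonded to C9. C9 carries one hydrogen. What stands next to C9? The diazo carbon C5, joined to C9 by a single bond and also bearing one hydrogen. From C5 the chain runs on through N2, which has the formal positive charge, to the end atom N1, which has the formal negative charge and bears no substituent. You are looking at an open chain of five atoms, with the aryl group on N4 at one end and N1 at the other.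

Which bond has to form? N4-N1, and it joins those two ends. What happens to the double bond at N4? N4-C9 drops to a single bond, C9-C5 rises to a double bond, and C5-N2 drops to a single bond. New in the product is a five-membered ring of three nitrogens and two carbons, in which N4 bears the aryl group and is bonded to both N1 and C9.

Electronic energies in the gas phase, barriers from the reactant at its lowest located minimum; both levels on geometries from B3LYP-D3(BJ)/def2-SVP. At M06-2X/def2-TZVP this step's barrier is 12.3 kcal/mol, at ωB97M-V/def2-TZVP 10.0 kcal/mol: a move by -2.3 kcal/mol. In its class, 80 steps computed alike, the same change comes to -2.4 kcal/mol in the median and to between -3.0 kcal/mol and -1.9 kcal/mol in eight of ten: this step lies inside that span. For a next step of this class computed alike, add the class's median to its barrier at M06-2X/def2-TZVP and allow 0.6 kcal/mol either way for the barrier at ωB97M-V/def2-TZVP: it held in eight of ten or more of these steps. Left as it stands, this step's 12.3 kcal/mol at M06-2X/def2-TZVP lies 2.3 kcal/mol from its barrier at ωB97M-V/def2-TZVP; with the median added the sum reads 9.9 kcal/mol and misses by 0.1 kcal/mol: within the allowance. This step is itself among the 80 steps counted.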